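Take the reaction as drawn, and look at what sits on each reacting atom: `C[CH2:5][CH:7]=O.N[CH:6](N)N>>N[C:6](N)(N)[CH:7]=O.C[CH3:5]`. The steps classed with this one are steps that start from two molecules, taken from a public data set and computed anew; they share one pattern of bonds with it: a carbon-carbon bond forms, a carbon-hydrogen bond forms, a carbon-carbon bond breaks and a carbon-hydrogen bond breaks. For the class it counts which bonds change and which of them share an atom, nothing else in the molecules; no member has more than 10 non-hydrogen atoms.

What are the two molecules? The one on the left is propanal. Its aldehyde carbon, C7, carries the oxygen through a double bond, one hydrogen, and the methylene carbon C5, and C5 in turn carries a methyl group and two hydrogens of its own. The one on the right is triaminomethane: its central carbon, C6, carries three amino groups and one hydrogen, H6. You are looking, then, at a carbonyl carbon with a methylene neighbour and at a carbon with three nitrogens on it.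

Which bonds change? In propanal, C5-C7 breaks. In triaminomethane, C6-H6 breaks. Between the two molecules, C6-C7 forms and H6-C5 forms. Each of the four reacting atoms stands in two of these four bonds, and at the saddle point C5, C7, C6 and H6 form a ring of four atoms.

And what do you get? C6 now bears the aldehyde carbon C7 in place of H6, and C5 bears the former H6 in place of C7, which makes the second product ethane.

Counted from the separated molecules: electronic energies, gas phase, geometries from B3LYP-D3(BJ)/def2-SVP throughout. From B3LYP/def2-SVP to B3LYP-D3(BJ)/def2-SVP this step's barrier goes from 76.0 kcal/mol to 69.6 kcal/mol: by -6.4 kcal/mol. Over 86 steps of the class, computed alike, that change has a median of -5.7 kcal/mol; its middle eight tenths run from -6.9 kcal/mol to -4.4 kcal/mol: this step lies inside that span. Take the barrier at B3LYP/def2-SVP of a next step computed alike and add the median of its class; the barrier at B3LYP-D3(BJ)/def2-SVP should lie within 1.3 kcal/mol of that: in the class itself that held for eight of ten or more of the steps. This step's own barriers, 76.0 kcal/mol at B3LYP/def2-SVP and 69.6 kcal/mol at B3LYP-D3(BJ)/def2-SVP, differ by 6.4 kcal/mol; the class's median added gives a sum of 70.3 kcal/mol, 0.7 kcal/mol away: within the allowance. This step is one of the 86 steps counted.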